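The step `CC(=O)[CH:3]=[N+:8]=[N-:9].CCS[CH:2]=[CH2:5]>>CCS[C@@H:2]1[C@@H:3](C(C)=O)[N:8]=[N:9][CH2:5]1` has to make two new bonds, C3-C2 and N9-C5. C3 carries the acetyl group and one hydrogen and is joined to N8, the central atom of the diazo unit, which bears the formal plus charge. N9 is the terminal nitrogen and bears the formal minus charge. In the alkene, C2 carries the ethylthio group and C5 is the methylene end. The new bond C3-C2 joins the acetyl-bearing carbon to the sulfur-bearing carbon, and the new bond N9-C5 joins the terminal nitrogen to the methylene end. C3-N8 drops to a single bond and C2-C5 drops to a single bond. The drawn product holds a ring of five atoms, C2, C3, N8, N9 and C5, and carries no formal charges. The step drawn here, read from left to right, is a 1,3-dipolar cycloaddition of a diazo compound to an alkene. At the transition state the reacting atoms form a ring of five atoms, and the transition state is s-trans: the oxygen of the carbonyl group on C3 stands on the side of its bond to C3 away from the double bond C3-N8.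

How high is this saddle point, how does its height shift from one level of theory to another on the same structures, and where does the step end? Energies are given in electronic energy at ωB97M-V/def2-TZVP//B3LYP-D3(BJ)/def2-SVP in the gas phase and a barrier is counted from the separated molecules, unless something else is named. For this step the calculation gives a barrier of 19.2 kcal/mol in electronic energy above the separated molecules at ωB97M-V/def2-TZVP//B3LYP-D3(BJ)/def2-SVP in the gas phase. For the comparison of levels, one set of structures, the saddle point and the minima on both sides as optimised at B3LYP-D3(BJ)/def2-SVP, gives a barrier in electronic energy above the separated molecules in the gas phase of 14.1 kcal/mol at B3LYP-D3(BJ)/def2-SVP, 12.3 kcal/mol at B3LYP-D3(BJ)/6-31G(d), 16.1 kcal/mol at M06-2X/6-31G(d), 20.9 kcal/mol at M06-2X/def2-TZVP and 19.2 kcal/mol at ωB97M-V/def2-TZVP. Each level can also be set against the level of the geometry itself. Keeping the functional, in electronic energy in the gas phase, the change from B3LYP-D3(BJ)/def2-SVP to B3LYP-D3(BJ)/6-31G(d)//B3LYP-D3(BJ)/def2-SVP lowers the barrier, counted from the separated molecules, by 1.8 kcal/mol. Moving to another functional, in electronic energy in the gas phase, the change from B3LYP-D3(BJ)/def2-SVP to M06-2X/6-31G(d)//B3LYP-D3(BJ)/def2-SVP raises the barrier, counted from the separated molecules, by 2.0 kcal/mol. On that functional's remaining basis set, in electronic energy in the gas phase, the change from B3LYP-D3(BJ)/def2-SVP to M06-2X/def2-TZVP//B3LYP-D3(BJ)/def2-SVP raises the barrier, counted from the separated molecules, by 6.8 kcal/mol.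

The step shows a reaction energy that comes to -26.0 kcal/mol in electronic energy between the minima at the two ends of the path at ωB97M-V/def2-TZVP//B3LYP-D3(BJ)/def2-SVP in the gas phase. Its geometry level gives a reaction energy that comes to -16.7 kcal/mol in electronic energy between the minima at the two ends of the path at B3LYP-D3(BJ)/def2-SVP in the gas phase.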